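`C=C[C:7]#[N+:2][O-:6].O=C1C=CC(=O)[CH:4]=[C:5]1Cl`

The ring in which the bonds change has five atoms: C7, N2 and O6 from one molecule, C4 and C5 from the other. The whole reaction as drawn is `C=C[C:7]#[N+:2][O-:6].O=C1C=CC(=O)[CH:4]=[C:5]1Cl>>C=C[C:7]1=[N:2][O:6][C@:5]2(Cl)C(=O)C=CC(=O)[C@H:4]12`.

The three-atom unit comes from `C=C[C:7]#[N+:2][O-:6]`. C7 is triple-bonded to N2, N2 carries the formal positive charge, and O6, singly bonded to N2, carries the formal negative charge. The other substituent on C7 is a vinyl group.

The second molecule is `O=C1C=CC(=O)[CH:4]=[C:5]1Cl`, a chloro-substituted benzoquinone: a six-membered carbon ring with two ketone groups opposite each other and two ring double bonds. The double bond between C4 and C5 is the one that reacts. C5 bears the chlorine and C4 bears a hydrogen. Each of the two is also bonded to a ketone carbon of the ring, a different one for each. The other ring double bond lies on the opposite side of the ring, between those two ketone carbons.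

In one step, the new bond C7-C4 closes one side of the ring and the new bond O6-C5 closes the other. C7-N2 drops to a double bond and C4-C5 drops to a single bond.

The product is `C=C[C:7]1=[N:2][O:6][C@:5]2(Cl)C(=O)C=CC(=O)[C@H:4]12`, a fused bicycle. The new five-membered ring runs C7, N2, O6, C5, C4, and it shares the atoms C4 and C5 with the six-membered ring. Inside the new ring, C7 is double-bonded to N2, and O6 links N2 to C5. The vinyl group stays on C7, outside the ring. The chlorine stays on C5, which now also carries O6, C4 and a ketone carbon. C4 keeps its hydrogen and carries C7, C5 and the other ketone carbon. Both ketone groups and the remaining ring double bond stay in the six-membered ring. C4 and C5 are drawn as stereocentres.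

As drawn, this reaction is a 1,3-dipolar cycloaddition of a nitrile oxide to an alkene; a card of that class is counted over 54 such reactions that we have computed ourselves, each with a path that joins its two ends; all of them pair a nitrile oxide with a doubly activated cyclic alkene; this reaction, of which the same holds, is not among them. Energies are electronic energies at ωB97M-V/def2-TZVP//B3LYP-D3(BJ)/def2-SVP in the gas phase; a barrier counts from the separated molecules. From 5.1 kcal/mol to 12.6 kcal/mol run the middle eight tenths of the card's barriers; their median, 7.4 kcal/mol, is what the card estimates for this reaction. Tried on its own members, each left out in turn, the median of the others misses the calculated barrier by 2.3 kcal/mol on the mean; 56% of these estimates lie within two kcal/mol. This reaction's calculated barrier is 9.7 kcal/mol. This barrier lies inside the span in which eight of ten of the card's barriers lie. At 2.3 kcal/mol too low, the estimate's miss is about as large as the card's mean error of 2.3 kcal/mol. At the saddle point, for C7-C4 eight of ten of the card's reactions have 2.11 Å to 2.24 Å; their median, the estimate, is 2.16 Å, and the calculation gives 2.10 Å, 0.06 Å from it; for O6-C5 eight of ten of the card's reactions have 2.20 Å to 2.38 Å; their median, the estimate, is 2.29 Å, and the calculation gives 2.33 Å, 0.04 Å from it. Of the two forming bonds, estimate and calculation have the same one as the longer: O6-C5. As judged by how far its bonds have changed, the saddle point is early.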